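What has to happen to the bonds in `C[C:6](=O)[N:9](C)/[C:2](C)=[N:1]/C1CC1>>C[C:6](=O)[N:1](C1CC1)/[C:2](C)=[N:9]/C`, and what barrier does the calculation give for that change?

The bond C6-N1 has to form, and the bond C6-N9 has to break. The step drawn here, read from left to right, is a 1,3-shift of an acyl group between the two nitrogens of an amidine.

Take the reactant atom by atom. C2 is the amidine carbon: it carries a methyl group and stands between the two nitrogens, joined to N1 by a double bond and to N9 by a single bond. N1 carries a cyclopropyl group, a three-membered carbon ring. N9 has three bonds to carbon: one to a methyl group, one to C2 and one to C6. C6 is the carbonyl carbon of the acetyl group, and it bears its oxygen and a methyl group.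

In the product, the acetyl group is bonded through C6 to N1, which now bears the cyclopropyl group, C2 and C6. N9-C2 rises to a double bond, and C2-N1 drops to a single bond, which leaves N9 bearing its methyl group and C2.

Gas phase, electronic energies, barriers from the reactant at its lowest located minimum; the geometries come from B3LYP-D3(BJ)/def2-SVP. At B3LYP-D3(BJ)/def2-SVP this step's barrier is 31.0 kcal/mol, at B3LYP-D3(BJ)/def2-TZVP 30.9 kcal/mol: a move by -0.1 kcal/mol. The 76 steps of its class computed alike show +0.2 kcal/mol in the median for that change, eight of ten between -0.5 kcal/mol and +1.0 kcal/mol: this step lies inside that span. In the median the class hardly moves, by +0.2 kcal/mol: what matters is the allowance; the barrier at B3LYP-D3(BJ)/def2-TZVP of a next step computed alike is estimated by its barrier at B3LYP-D3(BJ)/def2-SVP with the class's median added, give or take 0.8 kcal/mol: it held in eight of ten or more of these steps. With nothing added this step's barriers at B3LYP-D3(BJ)/def2-SVP and at B3LYP-D3(BJ)/def2-TZVP lie 0.1 kcal/mol apart; adding the median gives 31.2 kcal/mol and leaves 0.3 kcal/mol: within the allowance; on this step the median added makes the miss larger, not smaller. This step is one of the 76 steps counted.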